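`C/[C:2](c1c(F)c(F)c(F)c(F)c1F)=[S+:4]\[O-:5].C[C:6]#[C:7]Br>>C[C@@:2]1(c2c(F)c(F)c(F)c(F)c2F)[S:4][O:5][C:7](Br)=[C:6]1C`

`C/[C:2](c1ccc(Cl)cc1)=[S+:4]\[O-:5].C[C:6]#[C:7]Br>>C[C@@:2]1(c2ccc(Cl)cc2)[S:4][O:5][C:7](Br)=[C:6]1C`

As drawn, from left to right, either reaction is a 1,3-dipolar cycloaddition of a sulfine (a thiocarbonyl oxide) to an alkyne.

The single change between the two structures is the aryl group on C2. The pentafluorophenyl member has a benzene ring with fluorine on all five free ring positions. The 4-chlorophenyl member has a benzene ring with one chlorine, on the ring carbon opposite the point of attachment, and hydrogen on the other four free positions. That group sits directly on a reacting atom: C2 is one end of a new bond. Everything else is the same. In each sulfine, C2 also carries a methyl group and is double-bonded to S4, which carries a formal positive charge and is joined to O5, which carries a formal negative charge. The partner in both reactions is an alkyne with a methyl group on C6 and a bromine on C7. Two bonds form: C2-C6 and O5-C7. C2-S4 drops to a single bond, and C6-C7 drops from a triple to a double bond. No atom leaves, and no bond breaks as drawn. Each product carries no formal charges and holds a ring of five atoms, running C2, S4, O5, C7, C6. In it C2 is a saturated carbon bearing the methyl group, the aryl group, S4 and C6. C7 bears the bromine and O5, and C6 keeps its methyl group.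

At 1.0 kcal/mol or less a gap counts as too close to call; every barrier below is computed at B3LYP-D3(BJ)/def2-SVP in the gas phase; both kinds of energy rest on the geometries computed at B3LYP-D3(BJ)/def2-SVP, and the harmonic frequencies are computed there too; a barrier means, for both members, the height above the separated molecules; a free energy here means 298.15 K and an ideal gas at 1 atm for every molecule; the free energy, unlike the electronic energy, counts that two separate molecules give up free motion to reach one saddle point.

In electronic energy one finds a barrier of 15.7 kcal/mol for the pentafluorophenyl member and of 13.9 kcal/mol for the 4-chlorophenyl member; the 4-chlorophenyl member's is the lower by 1.8 kcal/mol.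

For the pentafluorophenyl member the barrier in free energy is 29.8 kcal/mol, for the 4-chlorophenyl member it is 27.5 kcal/mol: the two lie 2.3 kcal/mol apart, and the 4-chlorophenyl member has the lower barrier.

From electronic energy to free energy the pentafluorophenyl member's barrier moves by +14.1 kcal/mol and the 4-chlorophenyl member's by +13.6 kcal/mol; the gap between the two, counted as the 4-chlorophenyl member's barrier less the pentafluorophenyl member's, changes from -1.8 kcal/mol to -2.3 kcal/mol, by 0.5 kcal/mol.

Taking the counted pairs of the class together, 562 pairs of 457 reactions, by size, the median move is 13.5 kcal/mol for a barrier and 0.4 kcal/mol for a gap, and eight gaps of ten move by 0.7 kcal/mol or less; of the 276 pairs whose gap is called in electronic energy, the order is kept in free energy by 221, turned round by none and too close to call for 55; this pair is one of those counted.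

Should a further pair of this class come up, the estimate of the gap in free energy is the gap in electronic energy, to within 0.7 kcal/mol in eight cases of ten; against a gap's 0.4 kcal/mol, a barrier's own median move is 13.5 kcal/mol: twice as much or more; these numbers leave aside how near the harmonic treatment comes to the truth.

With 0.5 kcal/mol, the move of this pair's gap lies within the 0.7 kcal/mol that eight of ten keep; the pair's order holds: the 4-chlorophenyl member has the lower barrier in electronic energy and in free energy.

How often such an estimate holds was counted on some computed cases of the class; for further cases it may hold less often.

A basis as small as def2-SVP describes oxidised sulfur poorly. Outside that comparison, on the same geometries, the more reliable ωB97M-V/def2-TZVP gives electronic barriers of 25.9 kcal/mol for the pentafluorophenyl member and 23.3 kcal/mol for the 4-chlorophenyl member.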